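I read this one as I read any scheme: atoms, then bonds, then the cost. At the reactant end of the path every bond stands as drawn on the left: `Clc1ccc([C:9]#[N+:8][S-:7])cc1.N#CC[CH:4]=[CH2:1]>>N#CC[C@H:4]1[S:7][N:8]=[C:9](c2ccc(Cl)cc2)[CH2:1]1`.

The step drawn here, read from left to right, is a 1,3-dipolar cycloaddition of a nitrile sulfide to an alkene.

The left-hand side holds two separate molecules. The nitrile sulfide is `[S-:7][N+:8]#[C:9]c1ccc(Cl)cc1`: a benzene ring with a chlorine atom opposite the ring carbon that carries C9. C9 is triple-bonded to N8, and N8 carries S7. N8 has the formal positive charge and S7 the formal negative one. The alkene is `[CH2:1]=[CH:4]CC#N`: C1 is its terminal carbon, C4 is the inner carbon of the double bond, and C4 also bears a methylene group with the cyano group on it. The cyano group and the chlorine atom stay where they are on both sides of the scheme.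

Now the right-hand side. The product holds a five-membered ring. Its members are S7, N8, C9, C1 and C4, in that sequence round the ring. The drawing pairs the atoms up: the terminal carbon C1 is joined to C9, and the inner carbon C4 is joined to S7. Two bonds form: C9-C1 and S7-C4. C1-C4 drops to a single bond. C9-N8 is drawn triple on the left and double on the right. These are the atoms to keep an eye on along the way.

To put figures on all this, energies are given in electronic energy at B3LYP-D3(BJ)/def2-SVP in the gas phase, unless something else is named, and a barrier is counted from the complex of the two partners. As for how far a bond has come, the bond orders are of Wiberg's kind, in the IAO basis.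

Where on the path does the transition state lie? The transition state lies at 37% of the stretch of the path in which the bonds change. How far have the bond changes come there? Judged by how far the bond changes have come, the transition state is early. Along the path the bonds change in one stage. Take the pairs C9 and C1, S7 and C4: at 37% of the stretch of the path in which the bonds change the electronic energy at B3LYP-D3(BJ)/def2-SVP in the gas phase is 14.2 kcal/mol above the complex of the two partners, with C9-C1 at 2.23 Å (bond order 0.30), S7-C4 at 2.75 Å (0.25).

How high is that climb? The calculation gives a 14.2 kcal/mol barrier in electronic energy above the complex of the two partners at B3LYP-D3(BJ)/def2-SVP in the gas phase. Beside it stands a 16.5 kcal/mol barrier in electronic energy above the complex of the two partners at ωB97M-V/def2-TZVP//B3LYP-D3(BJ)/def2-SVP in the gas phase.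

What do C9-C1 and S7-C4 look like towards the close of the stretch? At 99% of the stretch of the path in which the bonds change the electronic energy at B3LYP-D3(BJ)/def2-SVP in the gas phase is 25.7 kcal/mol below the complex of the two partners, with C9-C1 at 1.55 Å (bond order 0.97), S7-C4 at 2.10 Å (0.86).

The point at 99% of that stretch is not the path's end: its energy stands 8.5 kcal/mol above the minimum at the product end of the path. The calculation finds a reaction energy in electronic energy between the minima at the two ends of the path at B3LYP-D3(BJ)/def2-SVP in the gas phase that comes to -34.2 kcal/mol. B3LYP-D3(BJ)/def2-SVP puts this step's reaction energy too high: on the same geometries ωB97M-V/def2-TZVP gives -43.7 kcal/mol.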